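`[H]/N=[C:6](/C)[N@@H+:1](C=C)[O-:8]`

Two bonds change in this rearrangement: C6-O8 forms and N1-C6 breaks. Which other reactions change the same two bonds, and what can their barriers say about this one before it is treated on its own terms? That question frames the discussion, but the structures come ahead of it.

The reactant is `[H]/N=[C:6](/C)[N@@H+:1](C=C)[O-:8]`. In the drawing, N1 is a protonated nitrogen with a formal positive charge. It carries four substituents: a hydrogen, a vinyl group, the negatively charged oxygen O8, and the imine carbon C6. That carbon in turn holds a methyl group and a double bond to an unsubstituted imine nitrogen. The product is `[H]/N=[C:6](/C)[O:8][NH:1]C=C`. Here C6 has left N1 and is attached to O8, while the bond between N1 and O8 is drawn single on both sides of the arrow. The formal charges of the reactant are gone in the product, N1 is a neutral nitrogen with three substituents, and the vinyl group, the methyl group and the imine double bond appear unchanged in the drawings. The carbon thus migrates from one atom to its direct neighbour, and the reacting atoms N1, C6 and O8 form a ring of three atoms at the transition state.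

How high is the climb for such a shift, and what does the reaction release? For what comes next, energies are given in electronic energy at ωB97M-V/def2-TZVP//B3LYP-D3(BJ)/def2-SVP in the gas phase, unless something else is named, and a barrier is counted from the minimum at the reactant end of the path. For this reaction the calculation finds an 18.3 kcal/mol barrier in electronic energy above the minimum at the reactant end of the path at ωB97M-V/def2-TZVP//B3LYP-D3(BJ)/def2-SVP in the gas phase. The two minima are separated by a reaction energy of -30.1 kcal/mol in electronic energy between the minima at the two ends of the path at ωB97M-V/def2-TZVP//B3LYP-D3(BJ)/def2-SVP in the gas phase. As to where the saddle point lies on the path, this is an early transition state.

Now the wider view, and the question of the opening. What makes a set of reactions a class here, and over which of them are its numbers counted?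

The members of the class share this much: C6-O8 forms, and N1-C6 breaks, from one reactant molecule, in the RGD1 data set, computed anew at B3LYP-D3(BJ)/def2-SVP. Nothing else is shared by rule. The numbers of the class are counted over the 47 reactions of this class from the RGD1 data set that we have computed anew, each with a path of our own that joins its two ends.

Counted in this way, the card has a median barrier of the class of 27.2 kcal/mol in electronic energy above the minimum at the reactant end of the path. Beside it stands a median reaction energy of the class of -24.0 kcal/mol in electronic energy. The median is a property of the set; it is not this reaction's barrier. How does the card do when it is asked about the present case? Here the class card's estimate of 27.5 kcal/mol for the barrier in electronic energy above the minimum at the reactant end of the path at ωB97M-V/def2-TZVP//B3LYP-D3(BJ)/def2-SVP in the gas phase, made without this reaction, came out 9.2 kcal/mol too high. This figure is an estimate from the other reactions, and its quality over the set is described by a mean absolute error of 8.0 kcal/mol for the card's own estimate of the barrier in electronic energy (the median of the other members), each member left out in turn.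

What remains is geometry: where do the forming and breaking bonds stand at the saddle points? For the breaking bond the set spans a 10th-percentile N1-C6 length of 1.53 Å at the transition states of the class, a median N1-C6 length of 1.59 Å and a 90th-percentile N1-C6 length of 1.99 Å. For the forming bond the card supplies a 10th-percentile C6-O8 length of 1.65 Å. Turning to the present reaction, the class card's estimate of 1.71 Å for C6-O8 at the transition state, made without this reaction, came out 0.05 Å too short. Likewise, the class card's estimate of 1.59 Å for N1-C6 at the transition state, made without this reaction, came out 0.02 Å too short. The optimised saddle point of this reaction itself has C6-O8 at 1.76 Å and N1-C6 at 1.61 Å at the transition state.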